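Let's start at the board, and keep your eye on the labels: `C[C:6](C)=[N+:2]=[N-:3].CN(C)C(=O)C[C:4]#[CH:1]>>CN(C)C(=O)C[C:4]1=[CH:1][N:3]=[N:2][C:6]1(C)C`.

The first thing the forecaster thought was that the diazo compound would supply three atoms of a new ring and the alkyne the other two. The step drawn here, read from left to right, is a 1,3-dipolar cycloaddition of a diazo compound to an alkyne. Partner A is `C[C:6](C)=[N+:2]=[N-:3]`, which bears N2, N3 and C6, and partner B is `[CH:1]#[C:4]CC(=O)N(C)C`, which bears C1 and C4.

Read the drawing with me. C6 carries two methyl groups and is bonded to N2, and N2 is bonded to the terminal N3. C1 is the terminal alkyne carbon with its hydrogen, and C4 is the internal one, carrying a methylene that leads to the dimethylamide group. Two bonds form in the same step, C6-C4 and N3-C1, so a ring of five atoms closes. In the product, C6 is a saturated carbon that keeps both methyl groups, while C1 and C4 are joined by a double bond and N2 and N3 by another.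

What did the forecaster make of the two ends? C6 was thought to be the nucleophilic end of the dipole, since its two methyl groups should raise its electron density. The forecaster reasoned that C6 should be the more reactive terminus, and that N3 should trail as the less nucleophilic end. One would also expect a counterweight: the methyl groups on C6 and the side chain on C4 should brush against each other as that bond shortens. The forecaster expected C6-C4 to be the shorter of the two at the transition state, and it thought that this contact should partly level the two distances.

How far along should such a transition state be? The forecaster pictured both bonds still long there, and it concluded that the transition state would be central.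

And the height of the barrier? The forecaster argued that the orbital match with an unactivated alkyne would be decent and not strong, and it reasoned that the side chain at C4 should add to the cost. Those two thoughts should fix its figure for the barrier.

Now to the calculation. It locates a saddle point with a single imaginary frequency of 438i cm-1. The path has a single stage.

So where do the two new contacts stand? The optimised structure has a C6-C4 distance of 2.34 Å at the transition state; the forecast of 2.30 Å for C6-C4 was 0.04 Å too short, which counts as a hit. The other contact comes out as an N3-C1 distance of 2.25 Å: the forecast of 2.42 Å for N3-C1 was 0.17 Å too long. The guess that C6-C4 would be the shorter of the two contacts does not hold. To measure those contacts against the finished ring, take a C6-C4 distance of 1.51 Å at the product end of the path and an N3-C1 distance of 1.43 Å.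

How much bond is there already? The charges are IAO charges and the bond orders are of Wiberg's kind, in the IAO basis, at B3LYP-D3(BJ)/def2-SVP. You read C6-C4 with a bond order of 0.27 at the transition state and N3-C1 with a bond order of 0.28. Elsewhere among the reacting atoms you find C6-N2 with a bond order of 1.29, C4-C1 with a bond order of 2.56 and N2-N3 with a bond order of 2.27. And how far along is that? C6-C4 stands at 28% of its change in bond order, and N3-C1 stands at 24% of its change in bond order. The two forming bonds have made 26% of their change in bond order on average. At the transition state, C6-C4 and N3-C1 are about equally far along. The blind forecast that the transition state would be central does not hold: the saddle point is early.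

What about the motion that carries the system across the saddle? Of the stretching of the two forming bonds in the imaginary mode, C6-C4 makes up 57%, and of the stretching of the two forming bonds in the imaginary mode, N3-C1 makes up 43%.

Next, the frontier orbitals. You have the HOMO of partner A at -5.4 eV at B3LYP-D3(BJ)/def2-SVP and the LUMO of partner A at -1.0 eV at B3LYP-D3(BJ)/def2-SVP. Beside them stand the HOMO of partner B at -6.7 eV at B3LYP-D3(BJ)/def2-SVP and the LUMO of partner B at 0.3 eV at B3LYP-D3(BJ)/def2-SVP. The gap from the HOMO of partner A to the LUMO of partner B at B3LYP-D3(BJ)/def2-SVP, 5.7 eV, and the gap from the HOMO of partner B to the LUMO of partner A at B3LYP-D3(BJ)/def2-SVP, 5.7 eV, are about the same.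

Now for the energies. Energies are given in electronic energy at B3LYP-D3(BJ)/def2-TZVP//B3LYP-D3(BJ)/def2-SVP in the gas phase and a barrier is counted from the complex of the two partners, unless something else is named. What does it cost to bring each partner to its geometry at the saddle point? The electronic distortion energy of partner B at B3LYP-D3(BJ)/def2-SVP in the gas phase, 12.1 kcal/mol, is smaller than that of partner A, 15.8 kcal/mol. Against that cost stands an electronic interaction energy of -21.0 kcal/mol between the two distorted partners at the transition state at B3LYP-D3(BJ)/def2-SVP in the gas phase.

Where does the path end? The calculation arrives at a reaction energy of -46.9 kcal/mol at B3LYP-D3(BJ)/def2-TZVP//B3LYP-D3(BJ)/def2-SVP in the gas phase, in electronic energy, between the minima at the two ends of the path.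

And how high is the climb? The barrier in electronic energy above the complex of the two partners in the gas phase, always with the saddle point and the minima on both sides as optimised at B3LYP-D3(BJ)/def2-SVP, comes to 15.8 kcal/mol at B3LYP-D3(BJ)/def2-SVP, 18.1 kcal/mol at B3LYP/6-31G(d), 17.5 kcal/mol at M06-2X/6-311+G(d,p), 18.7 kcal/mol at M06-2X/def2-TZVP and 17.0 kcal/mol at B3LYP-D3(BJ)/def2-TZVP. The blind forecast of 17.0 kcal/mol for the barrier in electronic energy above the complex of the two partners at B3LYP-D3(BJ)/def2-TZVP//B3LYP-D3(BJ)/def2-SVP in the gas phase was exactly right, which counts as a hit. On the same geometries the more reliable ωB97M-V/def2-TZVP gives this step a reaction energy of -55.4 kcal/mol.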